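The bonds to be broken in `C[c:9]1[n:1][n:2](-c2ccoc2)[c:6](=O)[o:7]1>>C[C:9]#[N+:1][N-:2]c1ccoc1.O=[C:6]=[O:7]` are C9-O7 and N2-C6; no pair of atoms that starts apart ends up bonded, and C6-O7 rises to a double bond.

As drawn, from left to right, this step is a loss of carbon dioxide from a 1,3,4-oxadiazol-2(3H)-one to a nitrile imine.

The reactant `C[c:9]1[n:1][n:2](-c2ccoc2)[c:6](=O)[o:7]1` holds a five-membered ring of the atoms C9, N1, N2, C6 and O7, read round in that order. C9 carries a methyl group and is joined to N1 by the carbon-nitrogen double bond of the ring. N1 bears no substituent and is bonded to N2. N2 carries a furan ring, attached through a furan carbon that has no direct bond to the furan oxygen. C6 is the carbonyl carbon: it bears an exocyclic oxygen and stands between N2 and O7. O7 is the ring oxygen, the link from C6 back to C9. The two bonds that break share no atom, so the ring comes apart into two fragments, one with C9, N1 and N2, the other with C6 and O7. Neither the methyl group nor the furan ring has a bond on the list of those that change. In `O=[C:6]=[O:7]`, C6 has two double bonds to oxygen, one to O7 and one to the oxygen of the carbonyl group. The other product, `C[C:9]#[N+:1][N-:2]c1ccoc1`, is an open chain with a triple bond between C9 and N1; C9 keeps its methyl group, N1 has a formal positive charge, and N2 has a formal negative charge and keeps the furan ring.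

Gas phase, electronic energies, barriers from the reactant at its lowest located minimum; the geometries come from B3LYP-D3(BJ)/def2-SVP.

At B3LYP/def2-SVP this step's barrier is 53.9 kcal/mol, at B3LYP-D3(BJ)/def2-SVP 54.0 kcal/mol: a move by +0.1 kcal/mol.

The 83 steps of its class computed alike show +0.1 kcal/mol in the median for that change, eight of ten between -0.2 kcal/mol and +0.2 kcal/mol: this step lies inside that span.

A small median move, +0.1 kcal/mol: what counts on a next step of this class computed alike is the allowance, 0.3 kcal/mol around the barrier at B3LYP/def2-SVP with the median added: it held in eight of ten or more of these steps.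

For this step too the sum came within the allowance: 54.0 kcal/mol, 0.0 kcal/mol from its barrier at B3LYP-D3(BJ)/def2-SVP; with nothing added the two barriers lie 0.1 kcal/mol apart; this step is one of the 83 steps counted.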